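In `CC/[CH:8]=[CH:2]/[CH2:4][SiH:9](C)C>>CC[C@H:8]([CH:2]=[CH2:4])[SiH:9](C)C`, an ethyl group sits on C8, one end of the carbon-carbon double bond, and a dimethylsilyl group sits on C4, the methylene carbon joined to C2, the other end of that double bond. As drawn, from left to right, this step is a 1,3-silyl shift of an allylsilane.

What is the reactant? It is an open chain of five carbons with silicon at its end. The chain runs from the methyl carbon of the ethyl group through C8 and C2 to C4, and then on to Si9. The double bond between C8 and C2 is drawn trans, with the ethyl group and C4 on opposite sides. C8 and C2 each bear one hydrogen, and C4 bears two. Si9 bears one hydrogen and two methyl groups, and its fourth bond goes to C4.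

Which bonds change? Four bonds, all among the atoms Si9, C4, C2 and C8. The Si9-C8 bond forms and the Si9-C4 bond breaks. C4-C2 rises to a double bond, and C2-C8 drops to a single bond.

What stays in place? The hydrogen and the two methyl groups stay on Si9, and the ethyl group stays on C8.

What is new in the product `[CH2:4]=[CH:2][C@@H:8](CC)[SiH:9](C)C`? C8 now bears silicon, the ethyl group, one hydrogen and a vinyl group, and it is a stereocentre, drawn as one configuration. C4 is now the terminal methylene of that vinyl group.

Electronic energies in the gas phase, barriers from the reactant at its lowest located minimum; both levels on geometries from B3LYP-D3(BJ)/def2-SVP. 51.2 kcal/mol at B3LYP-D3(BJ)/def2-SVP, 50.0 kcal/mol at B3LYP-D3(BJ)/def2-TZVP: this step's barrier moves by -1.2 kcal/mol between the two. That move has a median of -1.3 kcal/mol in its class (138 steps computed alike) and runs from -1.6 kcal/mol to -0.9 kcal/mol in eight of ten: this step lies inside that span. For a next step of this class computed alike: add the class's median to the barrier at B3LYP-D3(BJ)/def2-SVP and allow for 0.4 kcal/mol: in eight of ten or more of these steps the sum lay that near the barrier at B3LYP-D3(BJ)/def2-TZVP. For this step the sum is 49.9 kcal/mol and the barrier at B3LYP-D3(BJ)/def2-TZVP 50.0 kcal/mol: 0.1 kcal/mol apart, within the allowance; taken as it is, the barrier at B3LYP-D3(BJ)/def2-SVP misses that at B3LYP-D3(BJ)/def2-TZVP by 1.2 kcal/mol; this step is itself among the 138 steps counted.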